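Which bonds have to be made, and which broken, on the way across `COC(=O)C[C:5]#[N+:6][S-:8].C[C:9]#[C:7]C(F)(F)F>>COC(=O)C[c:5]1[n:6][s:8][c:7](C(F)(F)F)[c:9]1C`? As drawn, from left to right, this step is a 1,3-dipolar cycloaddition of a nitrile sulfide to an alkyne.

What is each molecule? The left-hand molecule, `COC(=O)C[C:5]#[N+:6][S-:8]`, is the nitrile sulfide. C5 is triple-bonded to N6, and N6 is singly bonded to the terminal sulfur S8. N6 carries a formal positive charge and S8 a formal negative charge. C5 also bears a methylene group, and that methylene carbon bears a methyl ester group. The partner, `C[C:9]#[C:7]C(F)(F)F`, is the alkyne. Its carbons C9 and C7 are joined by a triple bond; C9 bears a methyl group and C7 bears a trifluoromethyl group.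

Which new bonds are needed? Two bonds form, C5-C9 and S8-C7. The first joins the carbon end of the nitrile sulfide to the alkyne carbon with the methyl group. The second joins the sulfur end to the alkyne carbon with the trifluoromethyl group.

And what is broken? As drawn, no bond breaks outright. C5-N6 and C9-C7 are both triple bonds in the reactants, and each remains in the product as a bond of the new ring, its triple bond gone.

What is new in the product, `COC(=O)C[c:5]1[n:6][s:8][c:7](C(F)(F)F)[c:9]1C`? It holds a five-membered ring of C5, N6, S8, C7 and C9, with the sulfur and the nitrogen as neighbours. The formal charges on N6 and S8 are gone. C5 now bears C9 and the ester side chain, and C7 now bears S8 and the trifluoromethyl group.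

Counted from the separated molecules; in this class two molecules meet at the saddle point; all at B3LYP-D3(BJ)/def2-SVP in the gas phase, the geometries and harmonic frequencies too. Vibrations keep half a quantum each even at absolute zero: the zero-point energy; its change on the way to the saddle point goes into the barrier. This reaction's barrier: 6.0 kcal/mol in electronic energy, 7.1 kcal/mol with zero-point energy; the correction is +1.1 kcal/mol. Four in five of 337 counted reactions of the class show a correction from +0.3 kcal/mol to +0.8 kcal/mol, median +0.5 kcal/mol. Among these reactions a correction of +0.5 kcal/mol brought the electronic barrier to the one with zero-point energy, within a margin of 0.3 kcal/mol, in at least four cases in five. Here: 6.5 kcal/mol by the sum, 7.1 kcal/mol by the calculation: 0.6 kcal/mol apart, outside the margin.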